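How does this nitrile sulfide add to this alkene, and where along the way is the top of the climb?

Let us start at the reactant end, with the structures in front of us: `C[C:9]#[N+:6][S-:2].COC(=O)O[CH:7]=[C:1](C)C>>COC(=O)O[C@@H:7]1[C:9](C)=[N:6][S:2][C:1]1(C)C`. The step drawn here, read from left to right, is a 1,3-dipolar cycloaddition of a nitrile sulfide to an alkene.

Read the first reactant from left to right. A methyl group stands on C9, C9 is triply bonded to N6, and N6 is bonded to S2, which ends the chain. N6 carries a formal positive charge and S2 a formal negative one. In the second reactant C7 and C1 are joined by a double bond. C7 bears one hydrogen and an oxygen that leads on to the methoxycarbonyl group, and C1 bears two methyl groups.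

Now look at the right side of the arrow. C9 is bonded to C7 and S2 to C1, so the two ends of the chain have joined the two ends of the double bond. Two bonds form, C9-C7 and S2-C1. C7-C1 drops to a single bond, and C9-N6 is drawn as a double bond where it was triple. The product carries a five-membered ring, and none of its atoms bears a formal charge.

The structures alone leave the energies open, and to speak of those we need one convention: energies are given in electronic energy at B3LYP-D3(BJ)/def2-SVP in the gas phase, unless something else is named, and a barrier is counted from the complex of the two partners. For the bonds, bond orders are Wiberg bond orders in the IAO basis.

How high is the top of the climb? The calculation finds an 18.4 kcal/mol barrier in electronic energy above the complex of the two partners at B3LYP-D3(BJ)/def2-SVP in the gas phase. Beside it stands a 21.6 kcal/mol barrier in electronic energy above the complex of the two partners at ωB97M-V/def2-TZVP//B3LYP-D3(BJ)/def2-SVP in the gas phase.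

Where does the transition state lie? The transition state comes at 32% of the stretch of the path in which the bonds change. Judged by how far the bond changes have come, the transition state is early.

How many stages does the path have? The path has a single stage.

Now take C9 and C7, then S2 and C1, on the stretch beyond the top. At 48% of the stretch of the path in which the bonds change the electronic energy at B3LYP-D3(BJ)/def2-SVP in the gas phase is 14.4 kcal/mol above the complex of the two partners, with C9-C7 at 1.98 Å (bond order 0.57), S2-C1 at 2.64 Å (0.45). With the same atoms in view, at 97% of that stretch the energy is -18.3 kcal/mol, with C9-C7 at 1.55 Å (bond order 0.95), S2-C1 at 2.17 Å (0.82). At 97% of that stretch the path is not yet at its end: the energy there lies 11.5 kcal/mol above the minimum at the product end of the path. For the whole step the calculation gives a reaction energy of -29.8 kcal/mol in electronic energy between the minima at the two ends of the path at B3LYP-D3(BJ)/def2-SVP in the gas phase. B3LYP-D3(BJ)/def2-SVP puts this step's reaction energy too high: on the same geometries ωB97M-V/def2-TZVP gives -39.4 kcal/mol.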